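What can be read off the drawings alone? In both members the same aldehyde, `CC=O`, meets an imine with a methylene end. The imine is `[CH2:5]=[N:4]C(=C)C` in the isopropenyl member and `[CH2:5]=[N:4]C#N` in the cyano member. The varied group sits directly on N4, an atom that receives a new bond, and next to C5. The labelled reaction of the isopropenyl member is `C[CH:3]=[O:6].C=C(C)[N:4]=[CH2:5]>>C=C(C)[NH:4][CH2:5]/[O+:6]=[C-:3]/C`. H3 leaves C3, where C3-H3 breaks. N4-H3 forms and C5-O6 forms. The reacting atoms make a ring of five atoms at the transition state.

What would one guess from that alone? The forecaster reasoned that the cyano group would pull electron density away through N4, and that C5 would then accept the oxygen lone pair more willingly. It thought the price would be a nitrogen less ready to take H3. The forecaster judged that the isopropenyl group would leave N4 more basic but C5 a poorer target. It expected the attack of the oxygen on C5 to be the term that counts, and the cyano member would then have the lower barrier by a clear margin.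

An energy needs its convention before it means anything: barriers are counted from the complex of the two partners; unless something else is named they are given in electronic energy, in the gas phase, at ωB97M-V/def2-TZVP//B3LYP-D3(BJ)/def2-SVP. On the order of the two members, the blind forecast that the cyano member would have the lower barrier holds: the barrier in electronic energy above the complex of the two partners at ωB97M-V/def2-TZVP//B3LYP-D3(BJ)/def2-SVP in the gas phase for the cyano member, 39.8 kcal/mol, is lower than that for the isopropenyl member, 43.4 kcal/mol. As to the size of the gap, the blind forecast of 4.0 kcal/mol for the gap by which the cyano member would lie below the other, both barriers taken in electronic energy above the complex of the two partners at ωB97M-V/def2-TZVP//B3LYP-D3(BJ)/def2-SVP in the gas phase, came out 0.4 kcal/mol too large, which counts as a hit. Stated directly, the barrier in electronic energy above the complex of the two partners at ωB97M-V/def2-TZVP//B3LYP-D3(BJ)/def2-SVP in the gas phase of the isopropenyl member lies 3.6 kcal/mol above that of the cyano member.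

What has to be known next is how each transition state looks. A word on method comes before that: the bond orders are of Wiberg's kind, in the IAO basis, at B3LYP-D3(BJ)/def2-SVP. The group stands on N4. The bond to ask about is the one from N4 to H3, and the calculation finds that H3-N4 at the transition state of the cyano member, 1.20 Å, is longer than N4-H3 at the transition state of the isopropenyl member, 1.09 Å. In bond order, the share of its change in bond order that H3-N4 has made at the transition state of the cyano member, 60%, is smaller than the share of its change in bond order that N4-H3 has made at the transition state of the isopropenyl member, 77%. C5 is the neighbour of N4. For its bond to O6, O6-C5 at the transition state of the cyano member, 1.60 Å, is shorter than C5-O6 at the transition state of the isopropenyl member, 1.86 Å, and the share of its change in bond order that O6-C5 has made at the transition state of the cyano member, 83%, is larger than the share of its change in bond order that C5-O6 has made at the transition state of the isopropenyl member, 60%. Within each member, at the transition state of the isopropenyl member, N4-H3 is further along than C5-O6, while O6-C5 is further along than C3-H3 at the transition state of the cyano member. As to position on the path, the transition state is late in both members. Where does each step end? The computed end points say that the reaction energy in electronic energy between the minima at the two ends of the path at ωB97M-V/def2-TZVP//B3LYP-D3(BJ)/def2-SVP in the gas phase for the isopropenyl member, 30.1 kcal/mol, is lower than that for the cyano member, 32.6 kcal/mol.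

That leaves the breaking bond, where C3-H3 at the transition state of the cyano member, 1.52 Å, is shorter than that bond at the transition state of the isopropenyl member, 1.79 Å. Does this distance go along with the barrier?

In this pair the lower barrier in electronic energy above the complex of the two partners at ωB97M-V/def2-TZVP//B3LYP-D3(BJ)/def2-SVP in the gas phase goes with the shorter C3-H3 distance at the transition state.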